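`c1ccc(O/[CH:4]=[CH:8]/[O:7][CH2:1][C:5]#[CH:2])cc1>>c1ccc(O[C@@H:4]([CH:2]=[C:5]=[CH2:1])[CH:8]=[O:7])cc1`

`CO/[CH:4]=[CH:8]/[O:7][CH2:1][C:5]#[CH:2]>>CO[C@H:4]([CH:2]=[C:5]=[CH2:1])[CH:8]=[O:7]`

The two reactions shown share their class: either one, taken from left to right as drawn, is a propargyl Claisen-type [3,3]-sigmatropic rearrangement to an allene.

Notes to self, shared part: the phenoxy member and the methoxy member have the same labelled core on each side. On the left-hand side, O7 carries a propargyl chain, with C1 as its methylene carbon, then C5 and the terminal alkyne carbon C2, joined to C5 by a triple bond. O7 also sits on C8, and C8 is double-bonded to C4. On the right-hand side stands an allene with an aldehyde: C4 is a saturated carbon bearing the aldehyde carbon C8 and the allene end C2, and the allene runs from C2 through C5 to a methylene end at C1. Between the two sides, the C4-C2 bond forms and O7-C1 breaks, leaving O7 as the aldehyde oxygen on C8. C8-O7 rises to a double bond, C4-C8 drops to a single bond, C1-C5 rises to a double bond, and the C5-C2 triple bond drops to a double bond. The one changed group: phenoxy in the phenoxy member, methoxy in the methoxy member. On both sides it is bonded through its oxygen directly to C4, an atom whose bonds change.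

Lower means further towards the negative; at 1.0 kcal/mol or less apart, two reaction energies are too close to call; both reaction energies are defined alike: the difference between the reactant and the product, each at its lowest located minimum, with the left-hand side subtracted; structures are not part of the comparison: reactants and products are those optimised at B3LYP-D3(BJ)/def2-SVP for both levels; the four reaction energies are electronic energies, computed for the gas phase. At B3LYP-D3(BJ)/def2-SVP the phenoxy member shows a reaction energy of -25.3 kcal/mol, the methoxy member one of -23.7 kcal/mol; the two differ by 1.6 kcal/mol, with the phenoxy member the lower. At B3LYP-D3(BJ)/def2-TZVP, -25.2 kcal/mol is computed as the reaction energy of the phenoxy member, -23.8 kcal/mol as that of the methoxy member: a difference of 1.4 kcal/mol, and the phenoxy member lies lower. The methoxy member's reaction energy less the phenoxy member's equals the energy of an exchange on paper, in which the methoxy member's reaction runs forwards and the phenoxy member's backwards. Putting B3LYP-D3(BJ)/def2-TZVP in place of B3LYP-D3(BJ)/def2-SVP shifts the phenoxy member's reaction energy by +0.1 kcal/mol and the methoxy member's by -0.1 kcal/mol: the difference goes from +1.6 kcal/mol to +1.4 kcal/mol, a change of 0.2 kcal/mol. From 54 reactions of this class 79 pairs were formed and counted: a pair's difference changes by a median of 0.4 kcal/mol, against 0.3 kcal/mol for a reaction energy alone, both as sizes; in eight pairs out of ten the change is 0.9 kcal/mol or less; a lower member can be named at B3LYP-D3(BJ)/def2-SVP in 69 pairs: at B3LYP-D3(BJ)/def2-TZVP the same member is lower in 65, the other in none, and the call is too close in 4; this pair is part of that count. On a further pair from this class, estimate the difference at B3LYP-D3(BJ)/def2-TZVP by the one at B3LYP-D3(BJ)/def2-SVP; eight times out of ten the two lie within 0.9 kcal/mol; of the 69 ranked pairs the ranking survives in 65; here the difference is no steadier than a single reaction energy, whose median shift is 0.3 kcal/mol against 0.4 kcal/mol; the counts compare one setting with the other and give no verdict on either level. For this pair the rule is off by 0.2 kcal/mol, a miss within the 0.9 kcal/mol that covers eight pairs in ten; the phenoxy member stays the lower member, at B3LYP-D3(BJ)/def2-SVP and at B3LYP-D3(BJ)/def2-TZVP.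

How often such an estimate holds was counted on some computed cases of the class; for further cases it may hold less often.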